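In `C[C@H:4](c1cccc(Cl)c1)/[CH:5]=[CH:6]\[CH:1]=[CH2:9]` the carbon C4 bears four different things: a methyl group, a meta-chlorophenyl ring, the hydrogen H4 and the chain that begins at C5. That chain runs C5, C6, C1, C9, with double bonds drawn between C5 and C6 and between C1 and C9, and it stops at C9, a methylene end. The double bond next to C4 is drawn cis.

What has to change to reach `C/[C:4](c1cccc(Cl)c1)=[CH:5]/[CH:6]=[CH:1]\[CH3:9]`? H4-C4 breaks and H4-C9 forms, which turns the methylene end into a methyl group. Along the chain, C4-C5 rises to a double bond and so does C6-C1, while C5-C6 drops to a single bond and C1-C9 drops to a single bond as well. The hydrogen has moved from one end of a chain of five carbons to the other, and the diene has shifted by one position, so that it now begins at the carbon that holds the aryl ring.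

How high is the saddle point of this hydrogen shift, and how far does the answer depend on the level that is asked? A convention comes before any number: barriers are counted from the reactant at its lowest located minimum; unless something else is named they are given in electronic energy, in the gas phase, at B3LYP-D3(BJ)/def2-SVP. All geometries, the saddle point and both minima, were optimised at this level; each other level is a single point on them.

What does the geometry's own level say about the two sides of the reaction? Here the calculation finds a reaction energy of -6.5 kcal/mol in electronic energy between the separate, relaxed molecules of the two sides at B3LYP-D3(BJ)/def2-SVP in the gas phase.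

How high is the climb at each of the four levels? Side by side, with the saddle point and the minima on both sides kept as optimised at B3LYP-D3(BJ)/def2-SVP, the barrier in electronic energy above the reactant at its lowest located minimum in the gas phase comes to 33.4 kcal/mol at B3LYP-D3(BJ)/def2-SVP, 36.4 kcal/mol at B3LYP/def2-SVP, 36.7 kcal/mol at M06-2X/6-31G(d) and 32.8 kcal/mol at PBE0-D3(BJ)/def2-TZVP.

What is the share of the dispersion term in the first pair? For this saddle point, at B3LYP-D3(BJ)/def2-SVP, in electronic energy, the D3(BJ) dispersion term lowers the barrier, counted from the reactant at its lowest located minimum, by 3.0 kcal/mol.

What comes of asking another functional with another basis set? For the hydrogen shift from C4 to C9, set against B3LYP-D3(BJ)/def2-SVP, M06-2X/6-31G(d)//B3LYP-D3(BJ)/def2-SVP raises the barrier, counted from the reactant at its lowest located minimum, by 3.3 kcal/mol, both in electronic energy in the gas phase. Between reactant and product this level has a reaction energy of -6.3 kcal/mol in electronic energy between the separate, relaxed molecules of the two sides at M06-2X/6-31G(d)//B3LYP-D3(BJ)/def2-SVP in the gas phase.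

And the remaining level, with its triple-zeta basis? As for the barrier, set against B3LYP-D3(BJ)/def2-SVP, PBE0-D3(BJ)/def2-TZVP//B3LYP-D3(BJ)/def2-SVP moves the barrier, counted from the reactant at its lowest located minimum, by 0.6 kcal/mol, which counts as about the same, both in electronic energy in the gas phase.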